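Bonds to account for in `C#[C:9][CH:7](O)[CH:4](C)C>>C[C:4](C)=[CH:7]O.C#[CH:9]`: C9-H4 to make, C4-H4 and C7-C9 to break. The class of this step gathers steps that start from one molecule, drawn from two public data sets and recomputed at one level, in each of which, as here, a carbon-hydrogen bond forms, a carbon-carbon bond breaks, a carbon-hydrogen bond breaks and a carbon-carbon single bond becomes a double bond. The sorting looks at the changing bonds and at which of them share an atom, at nothing beyond in the molecule; the members hold up to 10 non-hydrogen atoms. The reactant is one open-chain alcohol with six carbons. C7 is the carbinol carbon: it bears the hydroxyl group and one hydrogen, and it is bonded to both C4 and C9. C9 is the inner carbon of a terminal triple bond, and the outer carbon of that triple bond carries its own hydrogen. C4 is a tertiary carbon: it bears two methyl groups and H4, its one hydrogen, and its fourth bond goes to C7. H4 and C9 therefore stand on neighbouring carbons, and the new bond joins two atoms that are three bonds apart in the reactant. At the saddle point C4, H4, C9 and C7 are the members of a ring of four atoms. C7-C4 rises to a double bond. One product is the enol `C[C:4](C)=[CH:7]O`, whose new double bond joins C7, with its hydroxyl group and hydrogen, to C4, with its two methyl groups. The other is acetylene, `C#[CH:9]`, where C9 now bears the former H4. B3LYP-D3(BJ)/def2-SVP for energies, geometries and harmonic frequencies alike, an ideal gas at 298.15 K and 1 atm; in this class one molecule passes through the saddle point, and barriers count from the minimum at the reactant end of the path. Three terms lead from the electronic barrier to the free energy of activation: zero-point energy, thermal enthalpy, and minus the temperature times the entropy, each as a change. This step has an electronic barrier of 87.3 kcal/mol; in free energy it stands at 81.1 kcal/mol: a correction of -6.2 kcal/mol. A lone molecule gives up neither its translation nor much of its rotation on the way up, so the entropy term stays small: -1.7 kcal/mol. Among 270 steps of this class the correction runs from -6.1 kcal/mol to -2.0 kcal/mol in four cases of five, with -3.1 kcal/mol as its median; the step told here lies under that range. An estimate for a further step of the class: its electronic barrier with 3.1 kcal/mol taken off, give or take 3.0 kcal/mol; at least four counted steps in five bear that out. Here: 87.3 kcal/mol less 3.1 kcal/mol leaves 84.2 kcal/mol, against 81.1 kcal/mol computed: 3.1 kcal/mol apart, outside the margin.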